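The forecaster reasoned that `Fc1ccc([C:3]#[N+:1][S-:8])cc1.CC(C)(C)[C:5]#[CH:9]>>CC(C)(C)[c:5]1[s:8][n:1][c:3](-c2ccc(F)cc2)[cH:9]1` would go in one kinetic step straight to the finished ring. The step drawn here, read from left to right, is a 1,3-dipolar cycloaddition of a nitrile sulfide to an alkyne. Partner A is `Fc1ccc([C:3]#[N+:1][S-:8])cc1`, which bears N1, C3 and S8, and partner B is `[CH:9]#[C:5]C(C)(C)C`, which bears C5 and C9.

Reading the drawing first. In partner A the chain runs from C3 through N1 to S8, with a formal plus on N1 and a formal minus on S8. C3 carries the fluorophenyl group. Partner B has a tert-butyl group on C5 and a hydrogen on C9. The product as drawn holds a five-membered ring with sulfur bonded to nitrogen. Getting there takes two new bonds: C3-C9 forms and S8-C5 forms.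

Next, what somebody holding only these drawings would think. The forecaster expected the step to be strongly exothermic. It expected an early, reactant-like transition state from that. Both forming bonds should stand far from their final lengths at that point.

For the barrier, the forecaster reasoned that S8 would be the softer, more nucleophilic end of the dipole. It judged that C9 would be the electron-richer alkyne carbon and that C5 would be the more electrophilic one. It thought the fluorophenyl group would make C3 a modest acceptor. The forecaster concluded that pairing C3 with C9 and S8 with C5 would match this polarization. The dipole should be a reactive species with nothing to stabilise it, so the barrier from the weakly bound complex should stay lower than for a mismatched pairing.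

For the lengths, the forecaster pictured C3-C9 as a bond to a small terminal carbon, and it expected that distance to be the tighter of the two. S8-C5 should be considerably longer, since sulfur would be large and diffuse and the tert-butyl group on C5 would push the sulfur away.

Now the calculation, starting with the isolated partners. Partner A brings the HOMO of partner A at -5.8 eV at B3LYP-D3(BJ)/def2-SVP and the LUMO of partner A at -2.0 eV at B3LYP-D3(BJ)/def2-SVP. Partner B brings the HOMO of partner B at -7.3 eV at B3LYP-D3(BJ)/def2-SVP and the LUMO of partner B at 1.3 eV at B3LYP-D3(BJ)/def2-SVP. For the two possible pairings of occupied and empty orbitals, the gap from the HOMO of partner A to the LUMO of partner B at B3LYP-D3(BJ)/def2-SVP, 7.1 eV, is larger than the gap from the HOMO of partner B to the LUMO of partner A at B3LYP-D3(BJ)/def2-SVP, 5.3 eV.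

What does the path look like overall? The path has a single stage. For the energies that come next, the level is ωB97M-V/def2-TZVP//B3LYP-D3(BJ)/def2-SVP in the gas phase and the energies are given in electronic energy, unless something else is named; a barrier is counted from the complex of the two partners. Over the whole step the calculation finds a reaction energy of -80.8 kcal/mol in electronic energy between the minima at the two ends of the path at ωB97M-V/def2-TZVP//B3LYP-D3(BJ)/def2-SVP in the gas phase.

How high is the climb to the saddle point? With the saddle point and the minima on both sides kept as optimised at B3LYP-D3(BJ)/def2-SVP, the barrier in electronic energy above the complex of the two partners in the gas phase comes to 14.1 kcal/mol at B3LYP-D3(BJ)/def2-SVP, 17.2 kcal/mol at M06-2X/6-31G(d), 18.1 kcal/mol at M06-2X/def2-TZVP, 14.1 kcal/mol at PBE0-D3(BJ)/def2-TZVP and 17.2 kcal/mol at ωB97M-V/def2-TZVP. The blind forecast of 12.0 kcal/mol for the barrier in electronic energy above the complex of the two partners at ωB97M-V/def2-TZVP//B3LYP-D3(BJ)/def2-SVP in the gas phase lies 5.2 kcal/mol under the calculated value.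

Next, the cost of reshaping the two partners for the saddle point. The electronic distortion energy of partner A at B3LYP-D3(BJ)/def2-SVP in the gas phase, 12.5 kcal/mol, is larger than that of partner B, 8.2 kcal/mol. Once distorted, the partners meet with an electronic interaction energy of -14.2 kcal/mol between the two distorted partners at the transition state at B3LYP-D3(BJ)/def2-SVP in the gas phase.

What does a continuum around the molecules do? Going from the gas phase to the SMD (solvation model based on density) continuum model of acetonitrile at B3LYP-D3(BJ)/def2-SVP, in electronic energy, raises the barrier, counted from the separated molecules, by 3.3 kcal/mol. With the second solvent, going from the gas phase to the SMD (solvation model based on density) continuum model of toluene at B3LYP-D3(BJ)/def2-SVP, in electronic energy, raises the barrier, counted from the separated molecules, by 2.6 kcal/mol.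

On to the structure of the saddle point itself. The optimised geometry has a single imaginary frequency of 353i cm-1. C3-C9 makes up 80% of the stretching of the two forming bonds in the imaginary mode, and S8-C5 makes up 20% of the stretching of the two forming bonds in the imaginary mode.

The carbon-carbon contact shows a C3-C9 distance of 1.44 Å at the product end of the path and a C3-C9 distance of 2.25 Å at the transition state. The forecast of 2.20 Å for C3-C9 is 0.05 Å shorter than the calculated value and counts as a hit.

The sulfur-carbon contact shows an S8-C5 distance of 1.74 Å at the product end of the path and an S8-C5 distance of 2.92 Å at the transition state. The forecast of 2.55 Å for S8-C5 is 0.37 Å shorter than the calculated value.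

Lengths alone leave open how far the bonding has got, so bond orders are the next thing to read. Charges are IAO charges and bond orders are Wiberg bond orders in the IAO basis, at B3LYP-D3(BJ)/def2-SVP. The same structure has C3-C9 with a bond order of 0.25 at the transition state and S8-C5 with a bond order of 0.18. Then the bonds inside the partners: the computed geometry has C3-N1 with a bond order of 2.15 and C9-C5 with a bond order of 2.62.

How far along is that on the scale of the whole change? C3-C9 stands at 20% of its change in bond order, and S8-C5 stands at 16% of its change in bond order. On average the two forming bonds stand at 18% of their change in bond order, with a synchronicity of 0.87 at the transition state. The blind forecast that the transition state would be early holds: the saddle point is early.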